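In `CC(C)Oc1ccc[n:3]c1.C[C:6](=[O:1])[O:2][OH:9]>>CC(C)Oc1ccc[n+:3]([O-:9])c1.C[C:6]([OH:1])=[O:2]`, the bonds N3-O9 and H9-O1 have to form, and O9-H9 and O9-O2 have to break. The step drawn here, read from left to right, is an oxidation of a pyridine at nitrogen to its N-oxide by a peracid. Look at the reagent. In the peracid `C[C:6](=[O:1])[O:2][OH:9]`, the outer oxygen O9 carries H9 and is joined to O2, and O1 is the carbonyl oxygen on C6. The pyridine ring of `CC(C)Oc1ccc[n:3]c1` has six atoms and bears the isopropoxy group on one carbon. N3 takes up O9, and the two end with a formal plus and a formal minus charge. On the acid side, C6-O1 drops to a single bond and O2-C6 rises to a double bond. The products are `CC(C)Oc1ccc[n+]([O-])c1` and `CC(=O)O`.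

The saddle point for this transfer and the minima on both sides were optimised at B3LYP-D3(BJ)/def2-SVP; every other level below is a single point on those geometries. Two questions stand open for a chemist who wants to use the result. How much does the oxygen transfer cost on the way up, and how much comes back? How far does each number differ from one level to the next?

The setting, unless another is named: electronic energy, B3LYP-D3(BJ)/def2-SVP, the gas phase; a barrier is measured from the separated molecules. For this oxygen transfer the calculation gives a barrier in electronic energy above the separated molecules at B3LYP-D3(BJ)/def2-SVP in the gas phase that comes to 11.1 kcal/mol. The whole step carries a reaction energy of -26.1 kcal/mol in electronic energy between the separate, relaxed molecules of the two sides at B3LYP-D3(BJ)/def2-SVP in the gas phase.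

Now the other levels, one name after another. Take B3LYP/def2-SVP next. Here the climb comes out as a barrier in electronic energy above the separated molecules at B3LYP/def2-SVP//B3LYP-D3(BJ)/def2-SVP in the gas phase that comes to 13.8 kcal/mol. The step itself carries a reaction energy of -25.7 kcal/mol in electronic energy between the separate, relaxed molecules of the two sides at B3LYP/def2-SVP//B3LYP-D3(BJ)/def2-SVP in the gas phase. Set against B3LYP-D3(BJ)/def2-SVP, B3LYP/def2-SVP//B3LYP-D3(BJ)/def2-SVP raises the barrier, counted from the separated molecules, by 2.7 kcal/mol, both in electronic energy in the gas phase.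

Then the basis set changes, with B3LYP-D3(BJ)/def2-TZVP. Its single point brings a barrier in electronic energy above the separated molecules at B3LYP-D3(BJ)/def2-TZVP//B3LYP-D3(BJ)/def2-SVP in the gas phase that comes to 12.2 kcal/mol. For the step as a whole there is a reaction energy of -25.4 kcal/mol in electronic energy between the separate, relaxed molecules of the two sides at B3LYP-D3(BJ)/def2-TZVP//B3LYP-D3(BJ)/def2-SVP in the gas phase. Set against B3LYP-D3(BJ)/def2-SVP, B3LYP-D3(BJ)/def2-TZVP//B3LYP-D3(BJ)/def2-SVP raises the barrier, counted from the separated molecules, by 1.1 kcal/mol, both in electronic energy in the gas phase.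

A different method on the basis set of the geometry's own level comes next, PBE0-D3(BJ)/def2-SVP. The calculation now has a barrier in electronic energy above the separated molecules at PBE0-D3(BJ)/def2-SVP//B3LYP-D3(BJ)/def2-SVP in the gas phase that comes to 14.6 kcal/mol. Beside it stands a reaction energy of -27.9 kcal/mol in electronic energy between the separate, relaxed molecules of the two sides at PBE0-D3(BJ)/def2-SVP//B3LYP-D3(BJ)/def2-SVP in the gas phase. Set against B3LYP-D3(BJ)/def2-SVP, PBE0-D3(BJ)/def2-SVP//B3LYP-D3(BJ)/def2-SVP raises the barrier, counted from the separated molecules, by 3.5 kcal/mol, both in electronic energy in the gas phase.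

Two levels remain, one method with two basis sets, M06-2X/6-311+G(d,p) and M06-2X/def2-TZVP. The former brings a barrier in electronic energy above the separated molecules at M06-2X/6-311+G(d,p)//B3LYP-D3(BJ)/def2-SVP in the gas phase that comes to 23.0 kcal/mol. For the whole step it has a reaction energy of -25.1 kcal/mol in electronic energy between the separate, relaxed molecules of the two sides at M06-2X/6-311+G(d,p)//B3LYP-D3(BJ)/def2-SVP in the gas phase. Set against B3LYP-D3(BJ)/def2-SVP, M06-2X/6-311+G(d,p)//B3LYP-D3(BJ)/def2-SVP raises the barrier, counted from the separated molecules, by 11.9 kcal/mol, both in electronic energy in the gas phase. The other of the pair brings a barrier in electronic energy above the separated molecules at M06-2X/def2-TZVP//B3LYP-D3(BJ)/def2-SVP in the gas phase that comes to 25.3 kcal/mol. Its figure for the whole step is a reaction energy of -24.2 kcal/mol in electronic energy between the separate, relaxed molecules of the two sides at M06-2X/def2-TZVP//B3LYP-D3(BJ)/def2-SVP in the gas phase. Set against B3LYP-D3(BJ)/def2-SVP, M06-2X/def2-TZVP//B3LYP-D3(BJ)/def2-SVP raises the barrier, counted from the separated molecules, by 14.2 kcal/mol, both in electronic energy in the gas phase.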